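Start with what hangs on the reacting carbons in `C=[c:6]1[c:4](=O)/[c:9]1=[CH:7]/N`. The drawn ring has three members: C6, C4 and C9. C6 carries a methylene group outside the ring, C4 carries the carbonyl oxygen, and C9 is joined by a double bond to C7, a carbon outside the ring that bears one hydrogen and the amino group. In the product `C=[C:6]1[CH:7](N)[C:9]1=[C:4]=O` the ring again has three members, now C6, C7 and C9. To get there, C6-C7 forms and C4-C6 breaks. C7 ends up as a ring carbon with four single bonds, still holding the amino group, and C4 is left outside the ring, doubly bonded both to C9 and to its oxygen.

What would one guess from the drawings alone? The forecaster reasoned that a delocalised ring, fed by the amino group and drained by the carbonyl group, would be given up for a product without that help. It therefore expected a large barrier. The forecaster argued that the loss of C4-C6 should come easily, since C4 could turn into a ketene carbon at once. It thought that making C6-C7 would be the reluctant part, because C6 would have to swing round C9 and C7 would have to give up its conjugation with the nitrogen lone pair. The old ring should thus open before the new one closes. The forecaster pictured the saddle point close to the product geometry, and it expected two recognisable stages through that one saddle.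

Now to the computed path, walked from the reactant end. A word on conventions: what follows is electronic energy at B3LYP-D3(BJ)/def2-SVP in the gas phase wherever nothing else is named, with each barrier counted from the minimum at the reactant end of the path. For the bonds, the charges are IAO charges and the bond orders are of Wiberg's kind, in the IAO basis.

The thing to watch on the way up is the gap between C6 and C7 set against the old ring bond. 25% into the stretch of the path in which the bonds change, the electronic energy at B3LYP-D3(BJ)/def2-SVP in the gas phase stands at 38.6 kcal/mol above the minimum at the reactant end of the path; C6-C7 is 2.07 Å long (bond order 0.27), C4-C6 is 1.45 Å long (0.95).

Where is the top? In the calculation, the transition state comes at 51% of the stretch of the path in which the bonds change. On that location, the blind forecast that the transition state would be late does not hold: judged by how far the bond changes have come, the transition state is central. The summit itself amounts to a barrier of 44.4 kcal/mol in electronic energy above the minimum at the reactant end of the path at B3LYP-D3(BJ)/def2-SVP in the gas phase. A single-point energy on the same geometries yields a barrier of 37.6 kcal/mol in electronic energy above the minimum at the reactant end of the path at ωB97M-V/def2-TZVP//B3LYP-D3(BJ)/def2-SVP in the gas phase. The blind forecast of 40.0 kcal/mol for the barrier in electronic energy above the minimum at the reactant end of the path at B3LYP-D3(BJ)/def2-SVP in the gas phase lies 4.4 kcal/mol under the calculated value.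

Which of the two bonds has moved further at the top? The computed bond orders say that at the transition state, C4-C6 is less advanced than C6-C7. The midpoints of the two changes can be located as well: C6-C7 is half changed at 43% of the stretch of the path in which the bonds change, while C4-C6 is half changed at 65% of that stretch. As to the sequence, the blind forecast that C4-C6 would change before C6-C7 along the path does not hold: along the path C6-C7 changes before C4-C6.

Past the summit, look again at the same two distances, this time with an eye on the old ring bond. 76% into the stretch of the path in which the bonds change, the electronic energy at B3LYP-D3(BJ)/def2-SVP in the gas phase stands at 33.4 kcal/mol above the minimum at the reactant end of the path; C6-C7 is 1.46 Å long (bond order 0.95), C4-C6 is 1.89 Å long (0.30).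

That leaves the question of how the path is divided, and here the blind forecast that the path would run in two stages does not hold: the path has a single stage.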